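`CCC[C-:8]([C:9](C)=[CH2:1])[N+:2](C)=[CH2:4]>>CCC[C:8]1=[C:9](C)[CH2:1][CH2:4][N:2]1C`

`C[C:9](=[CH2:1])[C-:8](c1cccc(C#N)c1)[N+:2](C)=[CH2:4]>>C[C:9]1=[C:8](c2cccc(C#N)c2)[N:2](C)[CH2:4][CH2:1]1`

The two reactions drawn here belong to one class: read from left to right, each is a 1,5-electrocyclisation of a C-vinyl azomethine ylide.

The two reactions differ in the group on C8: the propyl member carries a straight chain of three carbons there, and the 3-cyanophenyl member carries a benzene ring with a cyano group meta to the bond that joins the ring to C8. Everything else is the same in the two reactants. Each is an open-chain ylide in which C8 bears the formal negative charge and N2 the formal positive charge. N2 carries a methyl group and is double-bonded to the methylene carbon C4. C8 is bonded to N2 and to C9, and C9 carries a methyl group and is double-bonded to the methylene carbon C1.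

In both reactions the two methylene ends join, and the new bond C4-C1 forms. N2-C4 drops to a single bond, C9-C1 drops to a single bond, and C8-C9 rises to a double bond. The varied group stands on C8, an atom that is neither end of the new bond C4-C1 but is one end of C8-C9. Its two neighbours, N2 and C9, are each bonded to one end of the new bond.

Each product is a neutral five-membered ring with one nitrogen. The ring runs N2, C4, C1, C9, C8, with the methyl groups still on N2 and C9 and the varied group still on C8.

No structure is optimised anew for either level: the geometries are those of B3LYP-D3(BJ)/def2-SVP; either member's barrier starts from the reactant at its lowest located minimum; all barriers here are electronic energies in the gas phase; no lower barrier is named where the two lie within 1.0 kcal/mol.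

The propyl member comes to a barrier of 8.8 kcal/mol at B3LYP-D3(BJ)/def2-SVP, the 3-cyanophenyl member to one of 11.6 kcal/mol: the propyl member has the lower barrier, by 2.8 kcal/mol.

The propyl member's barrier stands at 9.5 kcal/mol and the 3-cyanophenyl member's at 12.1 kcal/mol at B3LYP-D3(BJ)/def2-TZVP; the gap is 2.6 kcal/mol, and the lower barrier is the propyl member's.

Between B3LYP-D3(BJ)/def2-SVP and B3LYP-D3(BJ)/def2-TZVP the two barriers move by +0.7 kcal/mol (the propyl member) and +0.5 kcal/mol (the 3-cyanophenyl member); the 3-cyanophenyl member's barrier less the propyl member's makes a gap of +2.8 kcal/mol before the change and of +2.6 kcal/mol after, a move of 0.2 kcal/mol.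

Taking the counted pairs of the class together, 169 pairs of 127 reactions, the same change of level moves a barrier by 0.6 kcal/mol in the median and a pair's gap by 0.2 kcal/mol, sizes without sign; eight of ten gaps move by 0.4 kcal/mol or less; where the gap is called at B3LYP-D3(BJ)/def2-SVP, in 86 pairs, the order holds at B3LYP-D3(BJ)/def2-TZVP in 77, turns in none and is too close to call in 9; the class's count takes in this pair too.

With a further pair of the class in view, the gap at B3LYP-D3(BJ)/def2-TZVP is estimated as the gap at B3LYP-D3(BJ)/def2-SVP, plus or minus 0.4 kcal/mol in eight cases of ten; a barrier by itself moves by 0.6 kcal/mol in the median, at least twice as far as a gap (0.2 kcal/mol); none of these numbers says how accurate either level is.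

This pair's own move of the gap, 0.2 kcal/mol, lies within the 0.4 kcal/mol that covers eight cases of ten; the propyl member has the lower barrier at B3LYP-D3(BJ)/def2-SVP and at B3LYP-D3(BJ)/def2-TZVP alike: the order holds.

How often such an estimate holds was counted on some computed cases of the class; for further cases it may hold less often.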